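The step under discussion is `O[C@@H:4]1C[CH2:3][C@@H:1]1[OH:9]>>[H][H].O[C@@H:4]1C[C@@H:3]1[CH:1]=[O:9]`. A cyclobutane bearing two hydroxyl groups gives dihydrogen and a cyclopropane that carries an aldehyde group and one hydroxyl group. How high is the barrier, and what are the lengths of the five forming and breaking bonds at the transition state? On the convention: energies are given in electronic energy at ωB97X-D3/def2-TZVP in the gas phase, unless something else is named, and a barrier is counted from the reactant as the data set optimised it. The energies at ωB97X-D3/def2-TZVP are those of the data set of Grambow, Pattanaik and Green; the set checked that the motion of the imaginary mode fits the bonds that change and reports no path followed down from the saddle point; bond orders, charges and any energy named at B3LYP-D3(BJ)/def2-SVP are ours, on the data set's geometries.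

The solution begins with the drawn structures. In the reactant, C1 bears the hydroxyl group O9-H9 and is bonded in the four-membered ring to both C3 and C4. C3 is a methylene carbon, and H3 is one of its hydrogens. In the products, H9 and H3 are bonded to each other, C1 stands outside the ring as the aldehyde carbon, and C3 is bonded to C4. So C3-H3, O9-H9 and C1-C4 break, H9-H3 and C3-C4 form, and the bond O9-C1 rises to a double bond. The ring contracts by one carbon.

What kind of transition state holds these changes? The reacting atoms H3, C3, C4, C1, O9 and H9 form a ring of six atoms. For this saddle point the calculation gives a single imaginary frequency of 1236i cm-1.

How long is each changing bond there? In the reactant the calculation gives a C3-H3 distance of 1.09 Å in the reactant as the data set optimised it, an O9-H9 distance of 0.96 Å and a C1-C4 distance of 1.54 Å. The saddle point shows lengths of 0.86 Å for H9-H3 and 1.94 Å for C3-C4 and 1.76 Å for C3-H3 and 1.76 Å for C1-C4 and 1.54 Å for O9-H9 at the transition state. On the product side the calculation gives an H9-H3 distance of 0.75 Å in the products as the data set optimised them together and a C3-C4 distance of 1.54 Å.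

How far has each bond come at the saddle point? Here the charges are IAO charges and the bond orders are of Wiberg's kind, in the IAO basis, at B3LYP-D3(BJ)/def2-SVP on the data set's geometries. For the bonds to hydrogen, C3-H3 stands at 73% of its change in bond order at the transition state, O9-H9 stands at 71% of its change in bond order, and H9-H3 stands at 65% of its change in bond order. For the carbon skeleton, C1-C4 stands at 35% of its change in bond order, and C3-C4 stands at 28% of its change in bond order. Between the two groups, at the transition state, C3-H3 is further along than C1-C4, and H9-H3 is further along than C3-C4 at the transition state. The carbonyl bond shows an O9-C1 bond order of 1.26 at the transition state. As an overall measure the calculation gives a synchronicity of 0.79 at the transition state.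

Do the two hydrogens carry unlike charges? The calculation gives H9 with a charge of 0.35 e in the reactant as the data set optimised it and H3 with a charge of 0.12 e. At the saddle point it gives H9 with a charge of 0.11 e at the transition state and H3 with a charge of -0.06 e.

How high, then, is the saddle point? The calculation gives a barrier of 100.3 kcal/mol in electronic energy at ωB97X-D3/def2-TZVP in the gas phase (above the reactant as the data set optimised it). Where do the products stand? The calculation gives a reaction energy of 26.3 kcal/mol in electronic energy at ωB97X-D3/def2-TZVP in the gas phase (between the two sides as the data set optimised them). For the back reaction it gives a reverse barrier of 74.0 kcal/mol in electronic energy at ωB97X-D3/def2-TZVP in the gas phase (above the products as the data set optimised them together, as one complex).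

Answer: a barrier of 100.3 kcal/mol in electronic energy at ωB97X-D3/def2-TZVP in the gas phase (above the reactant as the data set optimised it); H9-H3 at 0.86 Å and C3-C4 at 1.94 Å and C3-H3 at 1.76 Å and C1-C4 at 1.76 Å and O9-H9 at 1.54 Å at the transition state.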